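`[H]/[N:1]=[O+:6]\[CH-:2]C.C[CH3:9]`

Notes to self on the ethane insertion step. Bonds that change as drawn: C2-C9 forms, N1-H9 forms, C9-H9 breaks. That is the whole list of bonds that form or break (N1-O6 also drops from double to single), and everything below is about these three along the path.

The full labelled reaction is `[H]/[N:1]=[O+:6]\[CH-:2]C.C[CH3:9]>>C[CH:2]([O:6][NH2:1])[CH2:9]C`. The partner with the formal charges is `[H]/[N:1]=[O+:6]\[CH-:2]C`: N1 is doubly bonded to O6, O6 carries the positive charge, and C2, bonded to O6, carries the negative charge and a methyl group. The other partner is ethane, `C[CH3:9]`, which gives up H9 from C9. In the product `C[CH:2]([O:6][NH2:1])[CH2:9]C` the formal charges are gone. C2 now holds four single bonds, one of them to C9 of the ethyl group. N1 has picked up H9 and is an amino group on O6. The three atoms N1, O6 and C2 act as one unit with two reactive ends: the nitrogen end takes the hydrogen and the carbon end takes the carbon that the hydrogen leaves.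

Questions to carry along the path. Where in the stretch of bond change does the transition state lie? How does the hydrogen handover look there, on the C9 side and on the N1 side? How high is the barrier? Does the path run in one go, or is there a pause on the way?

Conventions, so that I do not have to look them up again: charges are IAO charges and bond orders are Wiberg bond orders in the IAO basis. For the energies, the level is B3LYP-D3(BJ)/def2-SVP in the gas phase and the energies are given in electronic energy, unless something else is named; a barrier is counted from the complex of the two partners.

On the shape of the path, the path has a single stage. As for the location of the saddle point, the transition state lies at 40% of the stretch of the path in which the bonds change, and judged by how far the bond changes have come, the transition state is central. For the hydrogen in flight between its two heavy atoms, at the transition state, C9-H9 and N1-H9 are about equally far along.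

Now the height. The path's own level has a barrier in electronic energy above the complex of the two partners at B3LYP-D3(BJ)/def2-SVP in the gas phase that comes to 25.4 kcal/mol. The single-point refinement on the same geometry comes out as a barrier in electronic energy above the complex of the two partners at ωB97M-V/def2-TZVP//B3LYP-D3(BJ)/def2-SVP in the gas phase that comes to 24.0 kcal/mol.

For each bond there is also a midpoint marker worth noting. For the hydrogen, C9-H9 is half changed at 42% of the stretch of the path in which the bonds change and N1-H9 is half changed at 42% of that stretch. For the carbon-carbon contact, C2-C9 is half changed at 47% of that stretch.

Next, a point just past the saddle. What to look at here: where H9 stands between C9 and N1, and what length and bond order the C2-C9 contact has. In the calculation, 51% into the stretch of the path in which the bonds change, the electronic energy at B3LYP-D3(BJ)/def2-SVP in the gas phase stands at 16.6 kcal/mol above the complex of the two partners; C2-C9 is 2.33 Å long (bond order 0.59), N1-H9 is 1.12 Å long (0.72), C9-H9 is 1.62 Å long (0.20).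

The thing to watch from here on is the C2-C9 distance, along with the energy relative to the complex. H9 and its two partners are worth one more check as well. Near the product end of the stretch, 98% into that stretch the energy stands at -22.7 kcal/mol; C2-C9 is 1.93 Å long (bond order 0.88), N1-H9 is 1.02 Å long (0.90), C9-H9 is 2.03 Å long (0.02).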